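`FC(F)(F)[C:9]#[N+:2][O-:8].COC[C:7]#[N:1]`

A trifluoromethyl group sits on the carbon C9 of one molecule and a methoxymethyl group on the carbon C7 of the other: `FC(F)(F)[C:9]#[N+:2][O-:8].COC[C:7]#[N:1]>>COC[c:7]1[o:8][n:2][c:9](C(F)(F)F)[n:1]1`. As drawn, from left to right, this step is a 1,3-dipolar cycloaddition of a nitrile oxide to a cyano group. The molecule bearing C9 is the nitrile oxide `[O-:8][N+:2]#[C:9]C(F)(F)F`, in which a triple bond joins C9 to N2 and a single bond joins N2 to O8; N2 carries the formal positive charge and O8 the formal negative one. The molecule bearing C7 is `COC[C:7]#[N:1]`, whose cyano group is the triple bond between C7 and N1. The right side holds one molecule, `COC[c:7]1[n:1][c:9](C(F)(F)F)[n:2][o:8]1`, with a five-membered ring of two carbons, two nitrogens and one oxygen. This ring takes C9, N2 and O8 from the nitrile oxide, and C7 and N1 from the cyano group. Two bonds are new on this side: C9-N1 forms between the carbon of the nitrile oxide and the nitrogen of the cyano group, and O8-C7 forms between the oxygen of the nitrile oxide and the carbon of the cyano group. No bond is drawn as breaking outright. C9-N2 is drawn as a triple bond on the left and a double bond on the right, and the same holds for N1-C7. The product as drawn bears formal charges on neither N2 nor O8. In this class two molecules become one; both reaction energies are taken between the separate, relaxed molecules of the two sides, the reactant side's energy being taken off the product side's; a single level serves throughout, B3LYP-D3(BJ)/def2-SVP in the gas phase, for geometries and harmonic frequencies too. A correction of +4.1 kcal/mol leads from this step's reaction energy of -58.3 kcal/mol in electronic energy to -54.2 kcal/mol with zero-point energy. Zero-point energy is what vibrations hold even at absolute zero; one molecule made from two has more vibrations than the two had together. Taking every class together, over 22,029 computed steps in which two molecules become one, none larger than 28 non-hydrogen atoms, the median correction is +4.5 kcal/mol, four in five from +3.4 kcal/mol to +5.6 kcal/mol; a step of an unknown class can go by this: add 4.5 kcal/mol to its electronic reaction energy, give or take 1.1 kcal/mol. That margin comes from the classes counted, most of them cycloadditions, and holds less often outside them. Among 66 counted steps of this class the median correction is +4.1 kcal/mol; +3.7 kcal/mol to +5.3 kcal/mol holds four in five; this step lies inside that range. The reaction energy with zero-point energy of a further step of this class is estimated by its electronic reaction energy plus 4.1 kcal/mol, the margin being 1.2 kcal/mol (how far that range reaches from its median); a margin here is on the correction alone, not on the reaction energy's own accuracy. Here the rule by the count of molecules yields -53.8 kcal/mol and the calculation -54.2 kcal/mol: a gap of 0.4 kcal/mol, inside that rule's margin of 1.1 kcal/mol. With the class's median, -58.3 kcal/mol plus 4.1 kcal/mol, the estimate for this step, -54.2 kcal/mol, meets the computed value to the tenth; on this step the class's rule is the closer of the two.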